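Notes on this step, so I can rebuild it later. Start at the reactant end of the path, where the chain is still open: `C[C:1]#[N+:4][N-:2]/[C:5](C)=[N:6]/c1cccc(Cl)c1>>C[c:1]1[n:4][n:2][c:5](C)[n:6]1-c1cccc(Cl)c1`.

The step drawn here, read from left to right, is a ring closure of an N-imidoyl nitrile imine to a 4H-1,2,4-triazole.

Reading along the left side: C1 carries a methyl group and a triple bond to N4. N4 bears the formal plus charge, and N2, bonded to it, bears the formal minus charge. N2 is bonded to C5, which carries the second methyl group and a double bond to N6. N6 carries the chlorophenyl ring. So the chain runs C1, N4, N2, C5, N6, with C1 and N6 at its two ends.

The product is a five-membered ring with two methyl groups and the chlorophenyl group on it. Both sides of the drawing hold the same atoms, so nothing leaves. The methyl groups stay on C1 and C5, and the chlorophenyl ring stays on N6. The new bond is C1-N6. Written with localised double bonds, the ring has C1-N4 as a double bond, where the left side has a triple bond. N2-C5 rises to a double bond. C5-N6 drops to a single bond.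

Now the path itself. What follows is electronic energy at B3LYP-D3(BJ)/def2-SVP in the gas phase wherever nothing else is named, with each barrier counted from the minimum at the reactant end of the path. The bond orders are of Wiberg's kind, in the IAO basis and the charges are IAO charges.

Watch C1 and N6. Where do they stand at the start of the stretch in which the bonds change? At 1% of the stretch of the path in which the bonds change the electronic energy at B3LYP-D3(BJ)/def2-SVP in the gas phase is 4.9 kcal/mol above the minimum at the reactant end of the path, with C1-N6 at 2.60 Å (bond order 0.11).

Where does the transition state lie? The transition state comes at 14% of the stretch of the path in which the bonds change. How high is that saddle point? The climb comes out as a barrier of 5.3 kcal/mol in electronic energy above the minimum at the reactant end of the path at B3LYP-D3(BJ)/def2-SVP in the gas phase. Beside it stands a barrier of 4.2 kcal/mol in electronic energy above the minimum at the reactant end of the path at ωB97M-V/def2-TZVP//B3LYP-D3(BJ)/def2-SVP in the gas phase. How far has the bond change come at that saddle point? Judged by how far the bond change has come at the transition state, 11% (under 40% early, over 60% late), the transition state is early; the per cent of the stretch says where it lies on the way, which is another measure. The path runs in one stage.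

Where does C1-N6 reach the midpoint of its change? C1-N6 is half changed at 55% of the stretch of the path in which the bonds change.

Back to C1 and N6. What do their distance and the energy come to at the close of the stretch? At 100% of the stretch of the path in which the bonds change the electronic energy at B3LYP-D3(BJ)/def2-SVP in the gas phase is 32.8 kcal/mol below the minimum at the reactant end of the path, with C1-N6 at 1.48 Å (bond order 1.10). At 100% of that stretch the path is not yet at its end: the energy there lies 17.5 kcal/mol above the minimum at the product end of the path. The calculation gives a reaction energy of -50.3 kcal/mol in electronic energy between the minima at the two ends of the path at B3LYP-D3(BJ)/def2-SVP in the gas phase. For steps of this kind the more reliable ωB97M-V/def2-TZVP puts the reaction energy about 8 kcal/mol lower than B3LYP-D3(BJ)/def2-SVP does, which would make it about -58 kcal/mol for this step.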